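The diene `[CH2:2]=[CH:5]/[CH:7]=[CH:6]/C1CC1` carries a cyclopropyl ring on its terminus C6, while the other terminus, C2, is an unsubstituted methylene end. Its partner `C[N:3]=[O:9]` has a methyl group on N3 and nothing on O9. In the product `C[N:3]1[O:9][CH2:2][CH:5]=[CH:7][C@@H:6]1C1CC1` a six-membered ring has closed. C6-N3 forms and C2-O9 forms, C7-C5 rises to a double bond, and C6-C7, C5-C2 and N3-O9 each drop to a single bond. At the endo transition state the reacting atoms form a ring of six atoms.

The forecaster reasoned that the cyclopropyl group feeds electron density to its end of the diene, so that an electron-poor nitroso partner should engage it readily. It reasoned further that the pi bond between nitrogen and oxygen is weak and easily given up, so the barrier should be low for a cycloaddition. For the reaction energy the forecaster argued that two new sigma bonds replace two pi bonds and that the new ring should be relaxed. The forecaster expected a strong release of energy, yet it thought the weak single bond kept between nitrogen and oxygen would trim that release against an all-carbon case.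

For every energy quoted below, the level is ωB97M-V/def2-TZVP//B3LYP-D3(BJ)/def2-SVP in the gas phase and the energies are given in electronic energy, unless something else is named; a barrier is counted from the separated molecules. The saddle point stands at a barrier in electronic energy above the separated molecules at ωB97M-V/def2-TZVP//B3LYP-D3(BJ)/def2-SVP in the gas phase that comes to 12.8 kcal/mol. The blind forecast of 11.0 kcal/mol for the barrier in electronic energy above the separated molecules at ωB97M-V/def2-TZVP//B3LYP-D3(BJ)/def2-SVP in the gas phase was 1.8 kcal/mol too low, which counts as a hit. On the energy of the ring closure, the blind forecast of -30.0 kcal/mol for the reaction energy in electronic energy between the separate, relaxed molecules of the two sides at ωB97M-V/def2-TZVP//B3LYP-D3(BJ)/def2-SVP in the gas phase was 0.6 kcal/mol too high, which counts as a hit.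

The same saddle point carries other numbers once the kind of energy is changed. With vibrations at their lowest level included, going from electronic energy to electronic energy with zero-point energy at B3LYP-D3(BJ)/def2-SVP in the gas phase raises the barrier, counted from the separated molecules, by 2.5 kcal/mol. In the thermal step, going from electronic energy to enthalpy at B3LYP-D3(BJ)/def2-SVP in the gas phase raises the barrier, counted from the separated molecules, by 1.4 kcal/mol. The free energy of activation is the difference in free energy between the transition state and the chosen starting point, the quantity that enters the rate constant. The calculation gives a barrier in free energy (harmonic, 1 atm) above the separated molecules at ωB97M-V/def2-TZVP//B3LYP-D3(BJ)/def2-SVP in the gas phase that comes to 28.3 kcal/mol. Treating the low modes differently leaves a barrier in free energy (low modes after Grimme, 1 atm) above the separated molecules at ωB97M-V/def2-TZVP//B3LYP-D3(BJ)/def2-SVP in the gas phase that comes to 28.5 kcal/mol. A change of standard state brings a barrier in free energy (low modes after Grimme, 1 M) above the separated molecules at ωB97M-V/def2-TZVP//B3LYP-D3(BJ)/def2-SVP in the gas phase that comes to 26.6 kcal/mol.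

The second choice is the starting point of the count. The two partners can meet in a complex ahead of the saddle point, and from there the climb is a barrier in electronic energy above the complex of the two partners at ωB97M-V/def2-TZVP//B3LYP-D3(BJ)/def2-SVP in the gas phase that comes to 13.8 kcal/mol. The free-energy counterpart is a barrier in free energy (low modes after Grimme, 1 atm) above the complex of the two partners at ωB97M-V/def2-TZVP//B3LYP-D3(BJ)/def2-SVP in the gas phase that comes to 17.9 kcal/mol.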